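`CCOC(=O)[C:4]([CH2:9][CH2:8][CH:7]=[CH2:3])=[CH2:5]`

I start with the ring of six reacting atoms: C3, C7, C8, C9, C4 and C5. The step as drawn is `CCOC(=O)[C:4]([CH2:9][CH2:8][CH:7]=[CH2:3])=[CH2:5]>>CCOC(=O)[C:4](=[CH2:9])[CH2:5][CH2:3][CH:7]=[CH2:8]`. On the left, C3 and C7 share a double bond, and C4 and C5 share another. C7 is joined through C8 and C9 to C4, which also carries the ester group. Now I read across the arrow. C3-C5 forms. C8-C9 breaks. C7-C8 rises to a double bond. C9-C4 rises to a double bond. C3-C7 drops to a single bond. C4-C5 drops to a single bond. With the labels removed, both sides are the same molecule.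

As drawn, from left to right, this step is a Cope rearrangement.

In the calculation, the saddle point has these six atoms in a chair.

How high is the barrier? Which number do I call the barrier? How far does that number move with the kind of energy? How far does it move with the level?

I fix my reference now: barriers are counted from the reactant at its lowest located minimum; unless something else is named they are given in electronic energy, in the gas phase, at ωB97M-V/def2-TZVP//B3LYP-D3(BJ)/def2-SVP. The calculation gives a barrier in electronic energy above the reactant at its lowest located minimum at ωB97M-V/def2-TZVP//B3LYP-D3(BJ)/def2-SVP in the gas phase that comes to 32.5 kcal/mol.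

I go through the kinds of energy in turn. With zero-point energy, I read a barrier in electronic energy with zero-point energy above the reactant at its lowest located minimum at ωB97M-V/def2-TZVP//B3LYP-D3(BJ)/def2-SVP in the gas phase that comes to 32.5 kcal/mol. Enthalpy brings a barrier in enthalpy above the reactant at its lowest located minimum at ωB97M-V/def2-TZVP//B3LYP-D3(BJ)/def2-SVP in the gas phase that comes to 31.6 kcal/mol. The harmonic free energy yields a barrier in free energy (harmonic, 1 atm) above the reactant at its lowest located minimum at ωB97M-V/def2-TZVP//B3LYP-D3(BJ)/def2-SVP in the gas phase that comes to 34.8 kcal/mol.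

The treatment of low modes after Grimme places each vibration's entropy between that of a harmonic oscillator and that of a free rotor, nearer the rotor the softer the vibration, and it keeps zero-point energy and enthalpy harmonic.

That treatment yields a barrier in free energy (low modes after Grimme, 1 atm) above the reactant at its lowest located minimum at ωB97M-V/def2-TZVP//B3LYP-D3(BJ)/def2-SVP in the gas phase that comes to 33.9 kcal/mol. I switch the standard state next. The harmonic treatment now brings a barrier in free energy (harmonic, 1 M) above the reactant at its lowest located minimum at ωB97M-V/def2-TZVP//B3LYP-D3(BJ)/def2-SVP in the gas phase that comes to 34.8 kcal/mol. The treatment after Grimme brings a barrier in free energy (low modes after Grimme, 1 M) above the reactant at its lowest located minimum at ωB97M-V/def2-TZVP//B3LYP-D3(BJ)/def2-SVP in the gas phase that comes to 33.9 kcal/mol.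

Now I keep the geometries and swap the level. On the geometries optimised at B3LYP-D3(BJ)/def2-SVP, the saddle point's and those of the minima on both sides, the barrier in electronic energy above the reactant at its lowest located minimum in the gas phase comes to 27.5 kcal/mol at B3LYP-D3(BJ)/def2-SVP, 25.3 kcal/mol at PBE0-D3(BJ)/def2-SVP, 30.8 kcal/mol at ωB97X-D/6-311+G(d,p), 31.4 kcal/mol at ωB97X-D/def2-TZVP and 32.5 kcal/mol at ωB97M-V/def2-TZVP.

I take the shifts one at a time. Going from B3LYP-D3(BJ)/def2-SVP to PBE0-D3(BJ)/def2-SVP//B3LYP-D3(BJ)/def2-SVP, in electronic energy in the gas phase, lowers the barrier, counted from the reactant at its lowest located minimum, by 2.2 kcal/mol. Next, going from B3LYP-D3(BJ)/def2-SVP to ωB97X-D/6-311+G(d,p)//B3LYP-D3(BJ)/def2-SVP, in electronic energy in the gas phase, raises the barrier, counted from the reactant at its lowest located minimum, by 3.3 kcal/mol. Then, going from B3LYP-D3(BJ)/def2-SVP to ωB97X-D/def2-TZVP//B3LYP-D3(BJ)/def2-SVP, in electronic energy in the gas phase, raises the barrier, counted from the reactant at its lowest located minimum, by 3.9 kcal/mol.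

Where does the step lead? It ends with a reaction energy of 0.5 kcal/mol in electronic energy between the minima at the two ends of the path at ωB97M-V/def2-TZVP//B3LYP-D3(BJ)/def2-SVP in the gas phase. It also shows a reaction energy of 0.3 kcal/mol in electronic energy between the minima at the two ends of the path at B3LYP-D3(BJ)/def2-SVP in the gas phase.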